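The methyl member: `C[C:2](=[CH2:3])[CH2:6][B-:8](F)(F)[N+:7](C)=[CH2:5]>>C[C:2]([CH2:3][CH2:5][N:7](C)[B:8](F)F)=[CH2:6]`. The 3-cyanophenyl member: `C[N+:7]([B-:8](F)(F)[CH2:6][C:2](c1cccc(C#N)c1)=[CH2:3])=[CH2:5]>>C[N:7]([B:8](F)F)[CH2:5][CH2:3][C:2](c1cccc(C#N)c1)=[CH2:6]`. Read from left to right, both reactions drawn here are of one class: each is a transfer of the allyl group from boron to the imine carbon within the adduct of an allylborane with an imine, over a ring of six, giving an aminoborane.

What stays the same in both reactions is the whole reacting frame. In the methyl member and the 3-cyanophenyl member alike, B8 carries two fluorines, is bonded to N7, and holds an allyl chain through C6. The chain runs C6, C2, C3, with a double bond between C2 and C3. N7 carries a methyl group and a double bond to the methylene carbon C5. As drawn, N7 has the formal plus charge and B8 the formal minus. In the reaction, C3-C5 forms and C6-B8 breaks. C3-C2 drops to a single bond, C2-C6 rises to a double bond, and N7-C5 drops to a single bond. The atoms C2, C3, C5, N7, B8 and C6 make up the ring of six, a chair at the transition state. The one group that changes sits on C2: a methyl group in the methyl member, a 3-cyanophenyl group in the 3-cyanophenyl member. C2 is the middle carbon of the allyl chain. It stands next to C3, which gains a bond, and next to C6, which loses one. In the 3-cyanophenyl member, the cyano group stands meta to the joint between the benzene ring and C2, outside the ring of six. Each product is a neutral open-chain aminoborane with a terminal alkene: N7 holds its methyl group, B8 and C5, B8 keeps its two fluorines, and the chain runs on from C5 through C3 to C2, where the changed group sits.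

The numbers compared are electronic energies in the gas phase; for either member a barrier is the height above the reactant at its lowest located minimum; the energies at both levels rest on the geometries optimised at B3LYP-D3(BJ)/def2-SVP; a gap is called only where it is larger than 1.0 kcal/mol. The methyl member's barrier stands at 4.0 kcal/mol and the 3-cyanophenyl member's at 4.7 kcal/mol at B3LYP-D3(BJ)/def2-SVP: the two lie 0.7 kcal/mol apart, too close to call. At ωB97M-V/def2-TZVP, the methyl member has a barrier of 6.9 kcal/mol and the 3-cyanophenyl member one of 8.9 kcal/mol; the gap is 2.0 kcal/mol, and the lower barrier is the methyl member's. The methyl member's barrier moves by +2.9 kcal/mol from B3LYP-D3(BJ)/def2-SVP to ωB97M-V/def2-TZVP, the 3-cyanophenyl member's by +4.2 kcal/mol; taken as the 3-cyanophenyl member's barrier less the methyl member's, the gap is +0.7 kcal/mol at B3LYP-D3(BJ)/def2-SVP and +2.0 kcal/mol at ωB97M-V/def2-TZVP, a move of 1.3 kcal/mol. Among 182 counted pairs that 134 reactions of the class form, a single barrier moves by a median of 4.0 kcal/mol, the gap of a pair by a median of 0.5 kcal/mol, signs left aside; eight of ten gaps stay within 0.9 kcal/mol; where the gap is called at B3LYP-D3(BJ)/def2-SVP, in 117 pairs, the order holds at ωB97M-V/def2-TZVP in 112, turns in none and is too close to call in 5; this pair is among those counted. Should a further pair of this class come up, the estimate of the gap at ωB97M-V/def2-TZVP is the gap at B3LYP-D3(BJ)/def2-SVP, to within 0.9 kcal/mol in eight cases of ten; a single barrier is another matter: its median move, 4.0 kcal/mol, is at least twice the gap's, 0.5 kcal/mol; how true either level is lies outside these numbers. Here the gap moves by 1.3 kcal/mol, which is beyond the allowance of 0.9 kcal/mol; too close to call at B3LYP-D3(BJ)/def2-SVP, the pair's order is called at ωB97M-V/def2-TZVP: the methyl member has the lower barrier.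

How often such an estimate holds was counted on some computed cases of the class; for further cases it may hold less often.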